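`CC(C)(C)O[C@H:2]1[CH:9]=[CH:4][CH2:3]1>>CC(C)(C)O/[CH:2]=[CH:9]/[CH:4]=[CH2:3]`

`COC(=O)c1ccc([C@@H:2]2[CH:9]=[CH:4][CH2:3]2)cc1>>COC(=O)c1ccc(/[CH:2]=[CH:9]/[CH:4]=[CH2:3])cc1`

The two reactions drawn here belong to one class: read from left to right, each is an electrocyclic ring opening of a cyclobutene.

The single change between the two structures is the group on C2. The tert-butoxy member carries a tert-butoxy group there, joined through its oxygen. The 4-(methoxycarbonyl)phenyl member carries a benzene ring there, joined through a ring carbon, with a methyl ester group on the opposite side of that ring. Each starting molecule is a cyclobutene, a four-membered carbon ring with one double bond. The ring atoms run C2, C9, C4, C3; C9-C4 is the double bond as drawn, C3 is a methylene, and C2 holds one hydrogen beside its group. The reaction is the same in both members. C2-C3 breaks and the ring opens; no new connection between atoms forms. C2-C9 rises to a double bond, C4-C3 rises to a double bond, and C9-C4 drops to a single bond. The changed group stands directly on C2, an atom of the bond that breaks. Each product is an open diene with its carbons in the row C2, C9, C4, C3, ending in a methylene at C3. The tert-butoxy member gives a dienyl ether with its oxygen on C2. The 4-(methoxycarbonyl)phenyl member gives a diene joined directly to the benzene ring, with the ester group in its original place.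

The zero of both barriers is the reactant at its lowest located minimum; gaps of 1.0 kcal/mol or less are left uncalled; the energies in both media rest on the geometries optimised in the gas phase; the kind of energy and the level stay the same throughout: electronic energy, at B3LYP-D3(BJ)/def2-SVP.

In the gas phase the calculation gives 23.4 kcal/mol for the tert-butoxy member and 27.5 kcal/mol for the 4-(methoxycarbonyl)phenyl member: the two lie 4.1 kcal/mol apart, and the tert-butoxy member has the lower barrier.

For the tert-butoxy member the barrier in a conductor-like polarizable continuum model of acetonitrile is 23.2 kcal/mol, for the 4-(methoxycarbonyl)phenyl member it is 27.4 kcal/mol: the two lie 4.2 kcal/mol apart, and the tert-butoxy member has the lower barrier.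

Between the gas phase and the conductor-like model of acetonitrile the two barriers move by -0.2 kcal/mol (the tert-butoxy member) and -0.1 kcal/mol (the 4-(methoxycarbonyl)phenyl member); the gap between the two, counted as the 4-(methoxycarbonyl)phenyl member's barrier less the tert-butoxy member's, changes from +4.1 kcal/mol to +4.2 kcal/mol, by 0.1 kcal/mol.

Among 177 counted pairs that 120 reactions of the class form, the same change of medium moves a barrier by 0.2 kcal/mol in the median and a pair's gap by 0.2 kcal/mol, sizes without sign; eight of ten gaps move by 0.4 kcal/mol or less; of the 110 pairs whose gap is called in the gas phase, the order is kept in the conductor-like model of acetonitrile by 108, turned round by none and too close to call for 2; the count holds this pair too.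

Should a further pair of this class come up, carry the gap over from the gas phase to the conductor-like model of acetonitrile unchanged and allow 0.4 kcal/mol, which covers eight cases of ten; against a gap's 0.2 kcal/mol, a barrier's own median move is 0.2 kcal/mol: no more; how true the continuum model is lies outside these numbers.

The gap of this pair moves by 0.1 kcal/mol, which lies within the 0.4 kcal/mol of eight in ten; the tert-butoxy member has the lower barrier in the gas phase and in the conductor-like model of acetonitrile alike: the order holds.

How often such an estimate holds was counted on some computed cases of the class; for further cases it may hold less often.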